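`CC(=O)O/[CH:5]=[CH:9]/[CH:8]=[CH:3]/C.FC(F)(F)[CH:2]=[O:1]`

The ring of six reacting atoms at the saddle point runs C3, C8, C9, C5, O1, C2, and the step it belongs to is drawn as `CC(=O)O/[CH:5]=[CH:9]/[CH:8]=[CH:3]/C.FC(F)(F)[CH:2]=[O:1]>>CC(=O)O[C@@H:5]1[CH:9]=[CH:8][C@H:3](C)[C@H:2](C(F)(F)F)[O:1]1`. The step drawn here, read from left to right, is a hetero-Diels-Alder reaction of a diene with a heterodienophile. The chain of C5, C9, C8 and C3 is the diene, and C2 and O1 are the carbonyl carbon and oxygen of the other partner. The acetoxy group stands on C5, the methyl group on C3 and the trifluoromethyl group on C2. C3-C2 and C5-O1 are the two new bonds, so the ring closes. C2-O1, C3-C8 and C9-C5 each drop to a single bond, and C8-C9 rises to a double bond. The transition state is endo.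

The saddle point and the minima on both sides were optimised at B3LYP-D3(BJ)/def2-SVP in gas phase, and every other level below is a single point on those geometries. Anyone planning this reaction wants a figure to quote beside the drawing, and a barrier is always a barrier at some level. How high is the barrier here, and how far does the figure differ from one level to the next? What does the reaction energy come to at each level?

Unless the sentence names something else, read every energy as electronic energy at B3LYP-D3(BJ)/def2-SVP in the gas phase and every barrier as measured from the separated molecules. The first figure for the step is a barrier of 6.9 kcal/mol above the separated molecules, in electronic energy at B3LYP-D3(BJ)/def2-SVP in the gas phase. Beside it stands a -35.8 kcal/mol reaction energy between the separate, relaxed molecules of the two sides, in electronic energy at B3LYP-D3(BJ)/def2-SVP in the gas phase.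

Stay with the same basis set and take one functional after another. The next entry for the ring closure is a barrier of 15.8 kcal/mol above the separated molecules, in electronic energy at B3LYP/def2-SVP//B3LYP-D3(BJ)/def2-SVP in the gas phase. The whole step carries a -26.3 kcal/mol reaction energy between the separate, relaxed molecules of the two sides, in electronic energy at B3LYP/def2-SVP//B3LYP-D3(BJ)/def2-SVP in the gas phase. From B3LYP-D3(BJ)/def2-SVP to B3LYP/def2-SVP//B3LYP-D3(BJ)/def2-SVP the barrier, counted from the separated molecules, rises by 8.9 kcal/mol; both barriers are in electronic energy in the gas phase.

Another functional yields a barrier of 5.3 kcal/mol above the separated molecules, in electronic energy at PBE0-D3(BJ)/def2-SVP//B3LYP-D3(BJ)/def2-SVP in the gas phase. For the whole step the calculation has a -43.4 kcal/mol reaction energy between the separate, relaxed molecules of the two sides, in electronic energy at PBE0-D3(BJ)/def2-SVP//B3LYP-D3(BJ)/def2-SVP in the gas phase. From B3LYP-D3(BJ)/def2-SVP to PBE0-D3(BJ)/def2-SVP//B3LYP-D3(BJ)/def2-SVP the barrier, counted from the separated molecules, falls by 1.6 kcal/mol; both barriers are in electronic energy in the gas phase.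

A third name in this basis set brings a barrier of 10.1 kcal/mol above the separated molecules, in electronic energy at ωB97X-D/def2-SVP//B3LYP-D3(BJ)/def2-SVP in the gas phase. The full reaction carries a -41.7 kcal/mol reaction energy between the separate, relaxed molecules of the two sides, in electronic energy at ωB97X-D/def2-SVP//B3LYP-D3(BJ)/def2-SVP in the gas phase. From B3LYP-D3(BJ)/def2-SVP to ωB97X-D/def2-SVP//B3LYP-D3(BJ)/def2-SVP the barrier, counted from the separated molecules, rises by 3.2 kcal/mol; both barriers are in electronic energy in the gas phase.

Now keep that functional and change the basis set. This pairing yields a barrier of 15.1 kcal/mol above the separated molecules, in electronic energy at ωB97X-D/def2-TZVP//B3LYP-D3(BJ)/def2-SVP in the gas phase. The full reaction stands at a -32.4 kcal/mol reaction energy between the separate, relaxed molecules of the two sides, in electronic energy at ωB97X-D/def2-TZVP//B3LYP-D3(BJ)/def2-SVP in the gas phase. From B3LYP-D3(BJ)/def2-SVP to ωB97X-D/def2-TZVP//B3LYP-D3(BJ)/def2-SVP the barrier, counted from the separated molecules, rises by 8.2 kcal/mol; both barriers are in electronic energy in the gas phase.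

One level remains, on that same basis set with a new functional. It assigns the ring closure a barrier of 12.6 kcal/mol above the separated molecules, in electronic energy at ωB97M-V/def2-TZVP//B3LYP-D3(BJ)/def2-SVP in the gas phase. The whole step carries a -36.6 kcal/mol reaction energy between the separate, relaxed molecules of the two sides, in electronic energy at ωB97M-V/def2-TZVP//B3LYP-D3(BJ)/def2-SVP in the gas phase. From B3LYP-D3(BJ)/def2-SVP to ωB97M-V/def2-TZVP//B3LYP-D3(BJ)/def2-SVP the barrier, counted from the separated molecules, rises by 5.7 kcal/mol; both barriers are in electronic energy in the gas phase.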